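What bonds change in the step `COc1ccc(C(=O)/C=C/c2c(OC[C:7]#[CH:6])ccc3ccccc23)cc1.C1CCC([N:4]=[N+:2]=[N-:3])CC1>>COc1ccc(C(=O)/C=C/c2c(OC[c:7]3[cH:6][n:3][n:2][n:4]3C3CCCCC3)ccc3ccccc23)cc1`, what does its transition state look like, and how high is its barrier?

Two bonds have to be made, C6-N3 and C7-N4, and none has to be broken outright: every pair of atoms bonded in the reactants remains bonded in the product. In kind, the step is a cycloaddition of an azide to a terminal alkyne that gives the 1,5-triazole.

Now the groups on the reacting atoms. C6 carries the alkyne hydrogen. C7 carries the methylene group, which links through oxygen to the fused ring system. N4 carries the cyclohexyl ring, N2 is the central azide nitrogen with the formal positive charge, and N3 is the terminal nitrogen with the formal negative charge. The product holds a new five-membered ring, with the cyclohexyl ring and the methylene group on neighbouring ring atoms. The ketone and the carbon-carbon double bond of the substrate are drawn unchanged on both sides.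

How close do the two pairs of atoms come at the transition state? Does one new bond come further than the other? What do the bonds of the alkyne and the azide look like there? The neural network potential OrbMol v2 supplied the coordinates and energies. The potential approximates ωB97M-V with def2-TZVPD. Energies and geometries both carry a correction from a small network trained on related steps at the potential's target DFT level.

The optimised structure has 2.12 Å for C6-N3 and 2.14 Å for C7-N4 in the transition state. In the lines that come next, charges and Wiberg bond orders come from GFN2-xTB. The new bonds carry a C6-N3 bond order of 0.29 at the saddle point and a C7-N4 bond order of 0.25. C6-C7, N4-N2 and N2-N3 are bonds of the reactants whose order goes down. Between the alkyne carbons the calculation finds a C6-C7 bond order of 2.58 in the transition state. Within the azide unit the structure shows an N4-N2 bond order of 1.46 and an N2-N3 bond order of 2.07. In the finished ring the two new bonds are C6-N3 at 1.36 Å at the path's product end and C7-N4 at 1.35 Å at the end of the path.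

How high is the barrier, and where does the step end? For the energies, numbers mean gas-phase electronic energy, counted from the partners' complex. The computed step has a barrier of 22.5 kcal/mol. It closes with an energy change of -70.3 kcal/mol from start to end of the path. A single arrangement and conformer of the partners was followed, and a lower one is not ruled out.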